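A: Take the step `COc1cccc([C:1]2=[C:4](C)[CH2:3][O:6][C:5](=O)[CH2:9]2)c1>>COc1cccc([C:1]([C:4](C)=[CH2:3])=[CH2:9])c1.O=[C:5]=[O:6]`. C9-C5 and C3-O6 have to break, and what has to be made is double-bond character between atoms already joined: no bond links two atoms that were apart in the reactant.

B: Walk me round the reactant. Where do those atoms sit?

A: The reactant `COc1cccc([C:1]2=[C:4](C)[CH2:3][O:6][C:5](=O)[CH2:9]2)c1` is a lactone, a ring of six atoms. Going round it, C1 is joined to C4, C4 to C3, C3 to O6, O6 to C5, C5 to C9, and C9 back to C1. C1 and C4 share the one carbon-carbon double bond of that ring. C1 carries a methoxyphenyl ring, with the methoxy group meta to C1, and C4 carries a methyl group. C3 and C9 are the two methylene carbons. C5 is the carbonyl carbon, with its second oxygen outside the ring.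

B: Which piece comes away when those two bonds break?

A: C5 is cut from C9 and O6 is cut from C3, so C5 departs with both of its oxygens. O6-C5 rises to a double bond, and that unit is carbon dioxide, `O=C=O`.

B: And the four ring carbons that remain?

A: They stay as a chain running C9, C1, C4, C3. C9-C1 rises to a double bond, C4-C3 rises to a double bond, and C1-C4 drops to a single bond. The result is the diene `[CH2:3]=[C:4](C)[C:1](=[CH2:9])c1cccc(OC)c1`, with methylene ends at C9 and C3, the methoxyphenyl ring on C1 and the methyl group on C4.

B: Any formal charges to track on either side?

A: None: the reactant and both products are drawn neutral. All six bond changes belong to the same step, which runs through one saddle point.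

B: How high is that saddle point, then?

A: Energies are electronic, at B3LYP-D3(BJ)/def2-SVP; the barrier is counted from the minimum at the reactant end of the path; each number in a solvent rests on single points at the gas-phase geometries and is set against the gas phase; 0.5 kcal/mol or less counts as about the same. For this step the calculation gives a barrier of 36.2 kcal/mol in the gas phase.

B: In the conductor-like model acetonitrile lowers the barrier by 2.0 kcal/mol and toluene lowers it by 1.0 kcal/mol.

A: In SMD acetonitrile lowers the barrier by 0.9 kcal/mol and toluene lowers it by 0.1 kcal/mol: the second counts as about the same as in the gas phase.

B: For acetonitrile SMD leaves the barrier 1.1 kcal/mol above the conductor-like model's, the larger of the two gaps between the models.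

A: Charges are IAO charges. The labelled atoms are the ring atoms of the lactone as drawn, C1, C4, C3, O6, C5 and C9: C9-C5 and C3-O6 break, C9-C1, C4-C3 and O6-C5 each rise to a double bond, and C1-C4 drops to a single bond. At the transition state the labelled atoms bear 0.30 e more charge, signs aside, than at the reactant end of the path.

B: Take 100 steps computed alike whose labelled atoms bear over 0.10 e more charge, signs aside, at the transition state: acetonitrile in the conductor-like model lowers the barrier in 62 of them, leaves it about the same in 21 and raises it in 17; this step is among the 62 with the lower barrier; in SMD acetonitrile lowers this step's barrier.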